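On the left of `CC[C:4](=[O:7])/[CH:2]=[C:3](/C)[O:9][C:5](=O)c1ncco1>>CC/[C:4]([O:7][C:5](=O)c1ncco1)=[CH:2]/[C:3](C)=[O:9]`, C5 is a carbonyl carbon that carries an oxazole ring and is bonded to O9. O9 stands on C3, which also bears a methyl group. C3 is joined through C2 to C4, a ketone carbon with an ethyl group and the oxygen O7.

Which bonds change? O7-C5 forms and O9-C5 breaks. C4-C2 rises to a double bond, C2-C3 drops to a single bond, C3-O9 rises to a double bond and O7-C4 drops to a single bond.

The step drawn here, read from left to right, is a 1,5-shift of an acyl group between the two oxygens of an enol ester of a 1,3-dicarbonyl compound.

How high should the climb be? The forecaster reasoned that the lone pair of the enol oxygen would push through the conjugated system and make O7 a reasonable nucleophile. It reasoned that the nitrogen and oxygen of the ring would draw electron density from C5 and ease the attack. It expected the breaking and forming of two polar bonds at C5 to cost energy, with no base or solvent to help.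

And where should the step end? The forecaster judged the two sides to be near mirror images, differing in which alkyl group stood on the enol carbon bearing the ester. It thought the ethyl group beside the ester oxygen would cost marginally more than the methyl group had. It expected the acetyl ketone to gain slightly less from its alkyl group than the propionyl ketone had. The product should therefore lie very slightly above the reactant, in a step expected to be close to thermoneutral.

For the climb itself, barriers are counted from the reactant at its lowest located minimum; unless something else is named they are given in electronic energy, in the gas phase, at ωB97M-V/def2-TZVP//B3LYP-D3(BJ)/def2-SVP. The calculation gives a barrier of 15.3 kcal/mol in electronic energy above the reactant at its lowest located minimum at ωB97M-V/def2-TZVP//B3LYP-D3(BJ)/def2-SVP in the gas phase. The blind forecast of 27.0 kcal/mol for the barrier in electronic energy above the reactant at its lowest located minimum at ωB97M-V/def2-TZVP//B3LYP-D3(BJ)/def2-SVP in the gas phase was 11.7 kcal/mol too high.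

What happens with each further kind of energy? Zero-point energy is the vibrational energy that a molecule keeps even at absolute zero. With that term comes a barrier of 14.7 kcal/mol in electronic energy with zero-point energy above the reactant at its lowest located minimum at ωB97M-V/def2-TZVP//B3LYP-D3(BJ)/def2-SVP in the gas phase. Next stands a barrier of 14.3 kcal/mol in enthalpy above the reactant at its lowest located minimum at ωB97M-V/def2-TZVP//B3LYP-D3(BJ)/def2-SVP in the gas phase. The thermal terms then bring a barrier of 15.3 kcal/mol in free energy (harmonic, 1 atm) above the reactant at its lowest located minimum at ωB97M-V/def2-TZVP//B3LYP-D3(BJ)/def2-SVP in the gas phase. Going from electronic energy to free energy (harmonic, 1 atm) at B3LYP-D3(BJ)/def2-SVP in the gas phase moves the barrier, counted from the reactant at its lowest located minimum, by 0.0 kcal/mol, which counts as about the same. A change of standard state leaves a barrier of 15.3 kcal/mol in free energy (harmonic, 1 M) above the reactant at its lowest located minimum at ωB97M-V/def2-TZVP//B3LYP-D3(BJ)/def2-SVP in the gas phase. The treatment of the low modes brings a barrier of 15.2 kcal/mol in free energy (low modes after Grimme, 1 atm) above the reactant at its lowest located minimum at ωB97M-V/def2-TZVP//B3LYP-D3(BJ)/def2-SVP in the gas phase. The other standard state then shows a barrier of 15.2 kcal/mol in free energy (low modes after Grimme, 1 M) above the reactant at its lowest located minimum at ωB97M-V/def2-TZVP//B3LYP-D3(BJ)/def2-SVP in the gas phase.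

Where else can the count begin? A second starting point gives a barrier of 14.7 kcal/mol in electronic energy above the minimum at the reactant end of the path at ωB97M-V/def2-TZVP//B3LYP-D3(BJ)/def2-SVP in the gas phase.

Where does the step lead? The path shows a 0.4 kcal/mol reaction energy in electronic energy between the minima at the two ends of the path at ωB97M-V/def2-TZVP//B3LYP-D3(BJ)/def2-SVP in the gas phase. The calculation also finds a 0.6 kcal/mol reaction energy in electronic energy between the minima at the two ends of the path at B3LYP-D3(BJ)/def2-SVP in the gas phase. The step has a 0.4 kcal/mol reaction energy in electronic energy between the separate, relaxed molecules of the two sides at ωB97M-V/def2-TZVP//B3LYP-D3(BJ)/def2-SVP in the gas phase. The blind forecast of 0.5 kcal/mol for the reaction energy in electronic energy between the separate, relaxed molecules of the two sides at ωB97M-V/def2-TZVP//B3LYP-D3(BJ)/def2-SVP in the gas phase was 0.1 kcal/mol too high, which counts as a hit.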